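I read the drawings first. `CO[C:7]1=[C:5](C)[C:3](=[O:6])[C:8](=[O:4])[N:9]1C` and `C[C:5]1=[C:7](C(F)F)[N:9](C)[C:8](=[O:4])[C:3]1=O` are both five-membered rings. C3 and C8 are two carbonyl carbons, side by side. N9 and C5 each carry a methyl group. One group differs: C7 bears a methoxy group in the first molecule and a difluoromethyl group in the second. C7 is bonded to N9 and to C5. I note that the change sits on a reacting atom, though the bond from C7 to the varied group stays as drawn.

Now the bonds. Two must break: N9-C8 and C8-C3. C8 leaves with O4 as carbon monoxide, and C8-O4 rises to a triple bond. N9-C7 rises to a double bond. C5-C7 drops to a single bond. C3-C5 rises to a double bond, and that gives the ketene end of the open chain.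

Next, what one would expect from the structures. The forecaster pictured the lone pair of N9 pushing toward C7 at the transition state. It reasoned that this would build iminium-like positive character at the N9-C7 end. It argued that a group on C7 able to donate a lone pair should stabilize that polarization. The methoxy oxygen should do this by conjugating with the forming imine. The difluoromethyl group would withdraw electron density from C7 and N9, and that should make the iminium-like character harder to develop. The forecaster allowed that the methoxy group might also stabilize the reactant. It judged that the effect on the transition state and product would outweigh this. It expected the methoxy member to have the lower barrier, and it guessed a size for the gap.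

The level is ωB97M-V/def2-TZVP//B3LYP-D3(BJ)/def2-SVP in the gas phase and the energies are given in electronic energy, unless something else is named; a barrier is counted from the reactant at its lowest located minimum. The blind forecast that the methoxy member would have the lower barrier holds: the barrier in electronic energy above the reactant at its lowest located minimum at ωB97M-V/def2-TZVP//B3LYP-D3(BJ)/def2-SVP in the gas phase for the difluoromethyl member, 48.7 kcal/mol, is higher than that for the methoxy member, 46.5 kcal/mol. On the size of the gap, the blind forecast of 3.0 kcal/mol for the gap by which the methoxy member would lie below the other, both barriers taken in electronic energy above the reactant at its lowest located minimum at ωB97M-V/def2-TZVP//B3LYP-D3(BJ)/def2-SVP in the gas phase, came out 0.8 kcal/mol too large, which counts as a hit. I write the change down as one difference between the members: the barrier in electronic energy above the reactant at its lowest located minimum at ωB97M-V/def2-TZVP//B3LYP-D3(BJ)/def2-SVP in the gas phase of the difluoromethyl member lies 2.2 kcal/mol above that of the methoxy member.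

Now I look inside each transition state. N9 is bonded to C7, so I ask about N9-C8. Then I ask about C8-C3, the other breaking bond. The bond orders are of Wiberg's kind, in the IAO basis, at B3LYP-D3(BJ)/def2-SVP. Setting the members side by side, the two members are about the same in the N9-C8 distance, the C8-C3 distance, the mean share of their change in bond order that the two breaking bonds have made and the synchronicity, all at the transition state. I also place the saddle point along the path: the transition state is late in both members.

Then I go to where the step ends, with carbon monoxide gone. The reaction energy in electronic energy between the separate, relaxed molecules of the two sides at ωB97M-V/def2-TZVP//B3LYP-D3(BJ)/def2-SVP in the gas phase for the methoxy member, 32.0 kcal/mol, and that for the difluoromethyl member, 31.6 kcal/mol, are about the same.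

One pair of barriers remains. The barrier in electronic energy above the reactant at its lowest located minimum at B3LYP-D3(BJ)/def2-SVP in the gas phase for the methoxy member, 49.2 kcal/mol, is lower than that for the difluoromethyl member, 51.0 kcal/mol.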